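When I read a computed path I want the atoms on the page, then the cost. Start at the reactant end, with both molecules as drawn: `COC[NH2+:4][BH3-:9].N#Cc1cccc([CH:1]=[O:5])c1>>COC[NH:4][BH2:9].N#Cc1cccc([CH2:1][OH:5])c1`. As drawn, from left to right, this step is a transfer of two hydrogens from an amine borane to a carbonyl group.

On the left, nitrogen N4 carries a methoxymethyl group, the hydrogen H4, a second hydrogen that stays put, and boron B9. N4 has a formal positive charge and B9 a formal negative one. B9 holds three hydrogens, and H9 is the one that moves. The second molecule is a benzene ring with a cyano group and, meta to it, a carbonyl group made of C1 and O5, with one hydrogen already on C1. Nothing else on that ring is touched in the drawing.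

Now count what has to change. H4 goes from N4 to O5, so H4-N4 breaks and H4-O5 forms. H9 goes from B9 to C1, so B9-H9 breaks and H9-C1 forms. The C1-O5 double bond drops to a single bond, and C1 ends up as a methylene carbon carrying a hydroxyl group. On the right, N4 and B9 are drawn without charges, and the cyano group stands as it did on the left.

What follows is electronic energy at B3LYP-D3(BJ)/def2-SVP in the gas phase, with each barrier counted from the complex of the two partners, wherever nothing else is named. By bond order is meant the Wiberg bond order in the IAO basis.

Where do H4 and H9 stand at a point on the climb? The point at 25% of the stretch of the path in which the bonds change has an electronic energy at B3LYP-D3(BJ)/def2-SVP in the gas phase of 9.0 kcal/mol above the complex of the two partners, with 1.55 Å for H4-O5 (bond order 0.15), 1.64 Å for H9-C1 (0.21), 1.06 Å for H4-N4 (0.74), 1.26 Å for B9-H9 (0.72).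

How high is the top of the climb? The climb comes out as an 11.4 kcal/mol barrier at B3LYP-D3(BJ)/def2-SVP in the gas phase, in electronic energy, above the complex of the two partners. Beside it stands a 14.8 kcal/mol barrier at ωB97M-V/def2-TZVP//B3LYP-D3(BJ)/def2-SVP in the gas phase, in electronic energy, above the complex of the two partners.

Where on the way does the transition state lie? The transition state comes at 39% of the stretch of the path in which the bonds change. And how far have the bond changes come there? Judged by how far the bond changes have come at the transition state, 39% on average (under 40% early, over 60% late), the transition state is early; the per cent of the stretch says where it lies on the way, which is another measure. At H9, B9-H9 and H9-C1 are about equally far along at the transition state. At H4, H4-O5 and H4-N4 are about equally far along at the transition state. The path runs in one stage.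

Past the top, the atoms to watch are O5 and C1, the new homes of H4 and H9. What do the four changing bonds look like further down the path? The point at 76% of the stretch of the path in which the bonds change has an electronic energy at B3LYP-D3(BJ)/def2-SVP in the gas phase of 6.0 kcal/mol below the complex of the two partners, with 0.98 Å for H4-O5 (bond order 0.76), 1.12 Å for H9-C1 (0.86), 1.75 Å for H4-N4 (0.11), 1.87 Å for B9-H9 (0.08). From the point at 76% of that stretch the energy has 8.4 kcal/mol yet to fall to the minimum at the product end of the path. For the step, the calculation has a -14.4 kcal/mol reaction energy at B3LYP-D3(BJ)/def2-SVP in the gas phase, in electronic energy, between the minima at the two ends of the path.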